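A methyl group sits on the ring nitrogen of `CN1[CH2:3][CH:5]=[C:7](c2ccc(Cl)cc2)[CH2:1]1`, and a para-chlorophenyl group sits on C7, the ring carbon next to C1. The step as drawn is `CN1[CH2:3][CH:5]=[C:7](c2ccc(Cl)cc2)[CH2:1]1>>Cn1[cH:3][cH:5][c:7](-c2ccc(Cl)cc2)[cH:1]1.[H][H]`.

The step drawn here, read from left to right, is a loss of dihydrogen from a five-membered ring (a 1,4-elimination across the ring).

The starting molecule has a ring of one nitrogen and four carbons. Going round it from the nitrogen, the atoms are C3, C5, C7 and C1, and C1 closes the ring back to the nitrogen. The one double bond of the ring lies between C5 and C7. C3 and C1 are both methylene carbons, and each is bonded directly to the nitrogen. The two hydrogens that react are H3 on C3 and H1 on C1. The neighbours of these two carbons differ: C3 is bonded to C5, which carries a hydrogen, while C1 is bonded to C7, which carries the aryl group. The chlorine stands para to the bond that joins the benzene ring to C7.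

H3-C3 breaks and C1-H1 breaks. H3-H1 forms, and the two hydrogens leave as `[H][H]`. Within the ring, C3-C5 rises to a double bond, C7-C1 rises to a double bond, and C5-C7 drops to a single bond. The nitrogen keeps its methyl group and its two ring bonds, and the aryl group stays on C7. What is new in `Cn1[cH:3][cH:5][c:7](-c2ccc(Cl)cc2)[cH:1]1` is a pyrrole ring, with a double bond on each side of the nitrogen, and C3 and C1 now each bear one hydrogen.

Geometries from B3LYP-D3(BJ)/def2-SVP; on them electronic energies in the gas phase, barriers from the reactant at its lowest located minimum.

The barrier of this step: 45.8 kcal/mol at B3LYP-D3(BJ)/def2-SVP; 47.9 kcal/mol at ωB97M-V/def2-TZVP; the move, +2.1 kcal/mol.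

Eight of ten of the 149 steps of its class computed alike show a move between +2.2 kcal/mol and +3.6 kcal/mol, with a median of +2.8 kcal/mol: this step lies under the lower end of that span.

In eight of ten or more of these steps the class's median, added to the barrier at B3LYP-D3(BJ)/def2-SVP, gave the barrier at ωB97M-V/def2-TZVP to within 0.8 kcal/mol: on a next step of the class computed alike allow for that much.

On this step itself 45.8 kcal/mol with the median added gives 48.6 kcal/mol, 0.7 kcal/mol from the 47.9 kcal/mol at ωB97M-V/def2-TZVP: within that allowance.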